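What are the molecules on each side of the step `O=[N+]([O-])c1cccc(C[S:8][O:5][CH2:6][C:9]#[CH:1])c1>>O=[N+]([O-])c1cccc(C[S@:8]([CH:1]=[C:9]=[CH2:6])=[O:5])c1`, and which bonds between which labelled atoms are new or gone?

The bond C1-S8 has to be made and the bond C6-O5 has to be broken. As drawn, from left to right, this step is a [2,3]-sigmatropic rearrangement of a propargylic sulfenate to an allenyl sulfoxide.

The reactant is a sulfenate ester. Its sulfur, S8, has two single bonds: one to O5 and one to a methylene carbon that carries a benzene ring. That ring bears a nitro group meta to the methylene carbon, with the nitrogen drawn with a positive formal charge and one of its oxygens with a negative one. O5 is bonded in turn to C6, a methylene carbon. C6 is joined by a single bond to C9, and C9 is joined by a triple bond to C1, the alkyne end, which bears one hydrogen.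

The product is an isomer of the reactant, an allenyl sulfoxide. The new bond C1-S8 joins the sulfur directly to the former alkyne end. With C6-O5 gone, O5 is bonded to S8 alone, and O5-S8 is drawn as a double bond. C6 is now a terminal methylene carbon, and C9-C6 is drawn as a double bond. C1-C9 is also drawn as a double bond, in place of the triple bond, and C9 stands between C1 and C6 in the allene. S8 carries O5, C1 and the methylene carbon of the benzyl group, and the product is drawn with one defined configuration at this sulfur.

A reaction energy is the difference between the reactant and the product, each at its lowest located minimum; both levels are run on one set of geometries, from B3LYP-D3(BJ)/def2-SVP; the energies are electronic, in the gas phase. For this step the calculation gives a reaction energy of 2.4 kcal/mol at B3LYP-D3(BJ)/def2-SVP and of -9.4 kcal/mol at B3LYP-D3(BJ)/def2-TZVP: the reaction energy shifts by -11.8 kcal/mol; so the reaction energy changes sign with the level. Within the class, over 89 counted steps, the same change of level shifts the reaction energy by -11.8 kcal/mol in the median, by -12.8 kcal/mol to -11.3 kcal/mol in eight of ten; among those counted, this step lies inside that span. Given a further step of the class, take 11.8 kcal/mol off its reaction energy at B3LYP-D3(BJ)/def2-SVP to estimate the one at B3LYP-D3(BJ)/def2-TZVP, usually to within 1.0 kcal/mol, that span's farthest reach from its median; that margin is on the change of level alone. Worked on this step, 2.4 kcal/mol less 11.8 kcal/mol makes -9.4 kcal/mol: the value at B3LYP-D3(BJ)/def2-TZVP, to the tenth.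

How often such an estimate holds was counted on some computed cases of the class; for further cases it may hold less often.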